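Which bonds change in this step, and how high is its barrier?

Start with the ring of atoms in which the bonds change: at the saddle point of `O[CH3:4].C[C:5](C)(C)[CH:9]=O>>C[CH:5](C)C.O=[CH:9][CH2:4]O`, it is a ring of four atoms, C4, H4, C5 and C9. A carbon-carbon bond forms, a carbon-hydrogen bond forms, a carbon-carbon bond breaks and a carbon-hydrogen bond breaks: this pattern the step shares with the other members of its class, steps that start from two molecules, all from a public data set, all recomputed at one level. Membership goes by the changing bonds and by which of them share an atom, not by what else the molecules bear; the largest member has 10 non-hydrogen atoms.

Now take the two molecules one at a time. The first is methanol. Its carbon, C4, bears a hydroxyl group and three hydrogens, and one of those hydrogens is H4, which is bonded to C4 alone. The second is pivalaldehyde. Its carbonyl carbon, C9, bears a doubly bonded oxygen, one hydrogen and the quaternary carbon C5. C5 carries three methyl groups beside its bond to C9, and it bears no hydrogen. Both molecules are drawn neutral.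

Two bonds break: C4-H4 in methanol and C5-C9 in the aldehyde. Two bonds form: C5-H4 and C9-C4. What is new in the products lies at these atoms. C5 now bears the former H4 in place of C9, which makes isobutane. C9 now bears C4, which makes glycolaldehyde, and in that molecule C4 holds the hydroxyl group and two hydrogens.

In this class two molecules meet at the saddle point; its barriers here are measured from the separated molecules, at B3LYP-D3(BJ)/def2-SVP, on that level's own geometries and harmonic frequencies, each gas ideal at 1 atm, 298.15 K. To the electronic barrier are added the changes in zero-point energy and thermal enthalpy and the entropy term, which is minus the temperature times the change in entropy. In free energy the barrier of this step reads 79.7 kcal/mol, in electronic energy 68.5 kcal/mol: they differ by the correction, +11.2 kcal/mol. +12.6 kcal/mol is the entropy term by itself: where two molecules moved and turned freely, one unit does so at the saddle point, and the rest has become vibration. 85 steps of the class are counted: their median correction is +9.8 kcal/mol, and four of five run from +8.4 kcal/mol to +11.1 kcal/mol; this step's correction lies over that range. With 9.8 kcal/mol added, the electronic barrier met the barrier in free energy within 1.4 kcal/mol in at least four of five counted steps; the same serves for a further step of the class. Checked on this step itself: 78.3 kcal/mol from the rule, 79.7 kcal/mol from the calculation, a distance of 1.4 kcal/mol, inside the margin; the margin is the greater distance from the median to an end of the range, so a step past the end nearer the median may still fall inside it.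

How often such an estimate holds was counted on some computed cases of the class; for further cases it may hold less often.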